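`c1ccc(-c2cccc(c2)Cl)cc1[C@@:5]1([CH:4]2[CH2:7][CH2:3][CH2:1][CH2:2][CH2:6]2)C(=O)N(/C(N1)=N\[H])C`

Every bond stays in place across this step, and C5 keeps the same neighbours at both ends. Here is the molecule: `c1ccc(-c2cccc(c2)Cl)cc1[C@@:5]1([CH:4]2[CH2:7][CH2:3][CH2:1][CH2:2][CH2:6]2)C(=O)N(/C(N1)=N\[H])C`. The geometries and energies were computed with the neural network potential OrbMol v2. I look for the part that folds. The motion is a cyclohexane ring leaving its chair. I trace it atom by atom: C4-C7-C3-C1-C2-C6, and then C6 bonds back to C4. C7, C3, C1, C2 and C6 each carry hydrogens and nothing else. C4 is the lone branch point, and its substituent is C5. C5 sits in a second ring, which holds a carbonyl, a methylated nitrogen and an imine carbon. C5 also bears a phenyl ring, and that ring carries a chlorophenyl group. The drawing leaves things open. How does C5 stand on C4 at the start? Where does the ring go? How deep does the pucker become? What does the step cost? In the chair, C5 on C4 is equatorial. From the chair the ring moves to a twist-boat. The ring's puckering amplitude moves from 0.58 Å through 0.59 Å at the transition state to 0.79 Å. Gas-phase electronic energy is meant, counted from the starting minimum. I read off an 11.2 kcal/mol barrier. The path was followed from one starting conformer. The end lies 5.4 kcal/mol above the start. The potential aims to copy ωB97M-V in def2-TZVPD. I also write down 5.8 kcal/mol for the reverse step. The step ends before the opposite chair, which was not calculated.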